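`CCOc1cc[c:9]([N:1]=[N+:2]=[N-:3])[n:6]c1`

Notes to self, starting from the drawing. The azide group hangs on C9 of a six-membered ring through N1, the ring nitrogen N6 is the direct neighbour of C9, and the ethoxy group sits on the ring carbon across from C9. The step as drawn: `CCOc1cc[c:9]([N:1]=[N+:2]=[N-:3])[n:6]c1>>CCOc1cc[c:9]2[n:1][n:2][n:3][n:6]2c1`. The step drawn here, read from left to right, is an azide-tetrazole ring closure. N6-N3 is the one bond that forms, and no bond breaks. The product carries a five-membered ring of four nitrogens and one carbon, fused to the six-membered ring.

The forecaster reasoned that the lone pair of N6 would attack N3 and that the azide chain would bend inward. The forecaster assumed the entropic and geometric costs would be small because both reacting ends sat in one molecule. The forecaster expected the main price to be the bending plus part of the stabilisation of the six-membered ring, and it expected the new ring to repay that in the product. The forecaster mistakenly thought that the ethoxy group should push electron density through the ring to N6 and so make it a bit more nucleophilic, but the group is meta to N6 and cannot donate to it by resonance. The forecaster concluded that the barrier should come mainly from that bending and that the closed form should lie below the open azide in energy.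

Now the climb itself. What follows is electronic energy at ωB97M-V/def2-TZVP on geometries from B3LYP-D3(BJ)/def2-SVP in the gas phase wherever nothing else is named, with each barrier counted from the reactant at its lowest located minimum. The calculation gives a barrier of 21.4 kcal/mol in electronic energy above the reactant at its lowest located minimum at ωB97M-V/def2-TZVP//B3LYP-D3(BJ)/def2-SVP in the gas phase. On the height of the climb, the blind forecast of 22.0 kcal/mol for the barrier in electronic energy above the reactant at its lowest located minimum at ωB97M-V/def2-TZVP//B3LYP-D3(BJ)/def2-SVP in the gas phase came out 0.6 kcal/mol too high, which counts as a hit.

Next, the kinds of energy. With zero-point energy included, the step shows a barrier of 21.0 kcal/mol in electronic energy with zero-point energy above the reactant at its lowest located minimum at ωB97M-V/def2-TZVP//B3LYP-D3(BJ)/def2-SVP in the gas phase. Enthalpy gives a barrier of 20.3 kcal/mol in enthalpy above the reactant at its lowest located minimum at ωB97M-V/def2-TZVP//B3LYP-D3(BJ)/def2-SVP in the gas phase. Free energy comes to a barrier of 21.9 kcal/mol in free energy (harmonic, 1 atm) above the reactant at its lowest located minimum at ωB97M-V/def2-TZVP//B3LYP-D3(BJ)/def2-SVP in the gas phase.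

The treatment of low modes after Grimme gives each vibration an entropy between that of a harmonic oscillator and that of a free rotor, closer to the rotor the softer the vibration, while zero-point energy and enthalpy stay harmonic.

That treatment yields a barrier of 21.8 kcal/mol in free energy (low modes after Grimme, 1 atm) above the reactant at its lowest located minimum at ωB97M-V/def2-TZVP//B3LYP-D3(BJ)/def2-SVP in the gas phase. Switching the standard state, the harmonic treatment has a barrier of 21.9 kcal/mol in free energy (harmonic, 1 M) above the reactant at its lowest located minimum at ωB97M-V/def2-TZVP//B3LYP-D3(BJ)/def2-SVP in the gas phase. The low-mode treatment there has a barrier of 21.8 kcal/mol in free energy (low modes after Grimme, 1 M) above the reactant at its lowest located minimum at ωB97M-V/def2-TZVP//B3LYP-D3(BJ)/def2-SVP in the gas phase.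

Then the levels of theory. On the geometries optimised at B3LYP-D3(BJ)/def2-SVP, the saddle point's and those of the minima on both sides, the barrier in electronic energy above the reactant at its lowest located minimum in the gas phase comes to 21.8 kcal/mol at B3LYP-D3(BJ)/def2-SVP, 22.3 kcal/mol at M06-2X/6-31G(d), 22.0 kcal/mol at PBE0-D3(BJ)/def2-SVP and 21.4 kcal/mol at ωB97M-V/def2-TZVP. Level by level, in electronic energy in the gas phase, the change from B3LYP-D3(BJ)/def2-SVP to M06-2X/6-31G(d)//B3LYP-D3(BJ)/def2-SVP moves the barrier, counted from the reactant at its lowest located minimum, by 0.5 kcal/mol, which counts as about the same. Likewise, in electronic energy in the gas phase, the change from B3LYP-D3(BJ)/def2-SVP to PBE0-D3(BJ)/def2-SVP//B3LYP-D3(BJ)/def2-SVP moves the barrier, counted from the reactant at its lowest located minimum, by 0.2 kcal/mol, which counts as about the same.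

Solvent comes last. Going from the gas phase to a conductor-like polarizable continuum model of acetonitrile at B3LYP-D3(BJ)/def2-SVP, in electronic energy, lowers the barrier, counted from the reactant at its lowest located minimum, by 1.8 kcal/mol. With the second model, going from the gas phase to the SMD (solvation model based on density) continuum model of acetonitrile at B3LYP-D3(BJ)/def2-SVP, in electronic energy, lowers the barrier, counted from the reactant at its lowest located minimum, by 2.5 kcal/mol. For the other solvent, going from the gas phase to a conductor-like polarizable continuum model of toluene at B3LYP-D3(BJ)/def2-SVP, in electronic energy, moves the barrier, counted from the reactant at its lowest located minimum, by 0.9 kcal/mol, which counts as about the same. And with its second model, going from the gas phase to the SMD (solvation model based on density) continuum model of toluene at B3LYP-D3(BJ)/def2-SVP, in electronic energy, lowers the barrier, counted from the reactant at its lowest located minimum, by 1.5 kcal/mol.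

Where does the step lead? The path shows a reaction energy of -5.2 kcal/mol in electronic energy between the minima at the two ends of the path at ωB97M-V/def2-TZVP//B3LYP-D3(BJ)/def2-SVP in the gas phase. The geometry level has a reaction energy of 1.0 kcal/mol in electronic energy between the minima at the two ends of the path at B3LYP-D3(BJ)/def2-SVP in the gas phase. The two sides give a reaction energy of -5.4 kcal/mol in electronic energy between the separate, relaxed molecules of the two sides at ωB97M-V/def2-TZVP//B3LYP-D3(BJ)/def2-SVP in the gas phase. The blind forecast of -5.0 kcal/mol for the reaction energy in electronic energy between the separate, relaxed molecules of the two sides at ωB97M-V/def2-TZVP//B3LYP-D3(BJ)/def2-SVP in the gas phase came out 0.4 kcal/mol too high, which counts as a hit.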